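On seeing the structures, the forecaster pictured a four-centre insertion of a carbonyl double bond into an amide carbon-nitrogen bond. The reaction is `[O:6]=[CH2:5].C[C:3](=O)[NH2:2]>>C[C:3](=O)[O:6][CH2:5][NH2:2]`, and partner A is `[CH2:5]=[O:6]`, which bears C5 and O6, and partner B is `C[C:3]([NH2:2])=O`, which bears N2 and C3. Reading the drawn structures, C5-N2 forms, C3-O6 forms and C3-N2 breaks, so the four atoms N2, C3, O6 and C5 close a ring of four atoms at the saddle point. The product `CC(=O)OCN` is an ester whose alkoxy carbon carries the amino group.

The forecaster reasoned that the nitrogen lone pair is shared with the neighbouring carbonyl group and that the amide carbon-nitrogen bond should therefore be costly to break. The forecaster argued that the same sharing would leave N2 a poor nucleophile toward C5. The forecaster held that adding a pi bond across a sigma bond in a ring this small should be disfavoured by the orbitals. It reasoned that the methyl group on C3 would make that carbon somewhat less open to attack by O6. The forecaster thought that the high electrophilicity of the aldehyde partner would help, but that the help would not be enough to offset the rest. A high barrier was expected from these arguments.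

On the look of the transition state, the forecaster assumed that exchanging an amide and an aldehyde pi bond for an ester and new sigma bonds should leave the energy balance close to even. The forecaster concluded that the saddle point should then lie neither toward the reactants nor toward the product. The breaking bond was expected to be clearly stretched from its resting length, and the forming bond to nitrogen was expected to be partly made. Bond making and bond breaking were expected to be comparably advanced.

The geometry comes before the energy. The amide starts with C3-N2 at 1.36 Å at the reactant end of the path. The calculation places the saddle point with C5-N2 at 1.61 Å and C3-O6 at 2.04 Å and C3-N2 at 1.61 Å at the transition state. At the far side the ester shows C5-N2 at 1.42 Å at the product end of the path and C3-O6 at 1.34 Å. For what comes next, bond orders are Wiberg bond orders in the IAO basis and charges are IAO charges. The calculation gives a bond order of 0.75 for C5-N2 at the transition state and a bond order of 0.73 for C3-N2. For the two forming bonds, the bond order of C5-N2 at the transition state, 0.75, is larger than that of C3-O6, 0.26. Expressed as progress, C5-N2 stands at 68% of its change in bond order at the transition state, while C3-N2 stands at 40% of its change in bond order and C3-O6 stands at 24% of its change in bond order. As for the sequence, along the path C5-N2 changes before C3-O6, and the path runs in one stage. Over the whole ring, the three forming and breaking bonds have made 44% of their change in bond order on average at the transition state.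

The direction of electron flow can be read from the frontier orbitals and the charges. Orbital energies and the height of the climb need a convention: barriers are counted from the separated molecules; unless something else is named they are given in electronic energy, in the gas phase, at B3LYP-D3(BJ)/def2-SVP. According to the calculation, the gap from the HOMO of partner A to the LUMO of partner B, 8.2 eV, is larger than the gap from the HOMO of partner B to the LUMO of partner A, 5.5 eV. At the saddle point partner A has taken up 0.32 e of charge at the transition state. The oxygen of the aldehyde goes from -0.36 e on O6 at the reactant end of the path to -0.62 e on O6 at the transition state.

The question of height comes next. The calculation gives a 31.9 kcal/mol barrier in electronic energy above the separated molecules at B3LYP-D3(BJ)/def2-SVP in the gas phase. Splitting this climb into parts, the calculation finds that the electronic distortion energy of partner B at B3LYP-D3(BJ)/def2-SVP in the gas phase, 22.6 kcal/mol, is larger than that of partner A, 20.0 kcal/mol. Against these costs stands an electronic interaction energy of -10.8 kcal/mol between the two distorted partners at the transition state at B3LYP-D3(BJ)/def2-SVP in the gas phase.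

The guesses can now be taken one at a time. On the height of the climb, the blind forecast of 48.0 kcal/mol for the barrier in electronic energy above the separated molecules at B3LYP-D3(BJ)/def2-SVP in the gas phase came out 16.1 kcal/mol too high. On the place of the saddle point along the path, the blind forecast that the transition state would be central holds: this is a central transition state. For the forming bond to nitrogen, the blind forecast of 1.75 Å for C5-N2 at the transition state came out 0.14 Å too long, which counts as a hit. For the amide bond, the forecast of 1.85 Å for C3-N2 came out 0.24 Å too long.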